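A: Every bond survives this step, and the same connectivity is drawn on both sides. Here is the molecule: `c1[c:8]([n:2](-[c:7]2[n:5]cc(N/C(c3ccccc3)=C3\C(Nc4cc(ccc43)C(=O)OC)=O)c[c:9]2[CH3:3])[cH:1]c1)[CH2:4]N1CCN(CC1)C`.

B: I see an oxindole with a methyl ester on its benzene ring, and an exocyclic carbon-carbon double bond carrying a phenyl ring and an amino link. That link leads to a pyridine ring, which holds a pyrrole ring through N2-C7. A methylpiperazine arm hangs from the pyrrole ring.

A: All of that stays in place, from the oxindole out to the amino link.

B: Where do the geometries come from?

A: OrbMol v2 (a neural network potential) yielded both energies and geometries.

B: Then which part moves?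

A: The pyridine ring on C7 and the pyrrole ring on N2 are the partners. The step is the passage of two joined aromatic rings through one plane.

B: What flanks that bond on each ring?

A: Of the four atoms beside the axis, C9 bears a methyl group, N5 is bare, C8 bears a methylene carbon and C1 bears a hydrogen.

B: Which atoms meet on the way through, and how far does the turn run?

A: Going through the plane brings C8 past N5 and C1 past C9. The twist about N2-C7 is about 65° at the start, 4° at the transition state and about 70° at the end.

B: Does the bond itself or the angle at N2 give way?

A: N2-C7 keeps the value 1.42 Å from start to end. The angle C8-N2-C7 is 125° at the start, 126° at the saddle point and 127° at the end.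

B: How tight do the two edges get, and how exact is the alignment?

A: At the transition state, where C8 meets N5, H4···N5 is down to 2.37 Å. On the edge where C1 faces C9, the closest contact at the transition state is H1···H3 at 1.98 Å. The torsion C8-N2-C7-C9 is 174° in the transition state.

B: And the energies?

A: The measure is gas-phase electronic energy, from the starting minimum.

B: The passage costs an 11.0 kcal/mol barrier.

A: The path began from one initial conformer.

B: The end minus the start is 0.4 kcal/mol, too little to call one the lower.

A: The potential mimics ωB97M-V/def2-TZVPD.

B: Which passage stayed outside this path?

A: A second flat form, C8 beside C9, was left out.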